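Student: How high is the barrier for the boat path of this rearrangement, and what does the saddle point look like?

Seeing the structures, the forecaster thought of a rearrangement in which six atoms pass their electrons round a cycle. Here is what stands on the page. The reactant `C1COC([C@H:9]([O:6][CH:2]=[CH2:7])[CH:8]=[CH2:3])O1` is an ether whose oxygen O6 carries a vinyl group, C2 and C7, on one side and the carbon C9 on the other. C9 in turn bears a second vinyl group, C8 and C3, and a ring of five atoms with two oxygens in it. The product is `C1COC(/[CH:9]=[CH:8]/[CH2:3][CH2:7][CH:2]=[O:6])O1`. To get from one to the other, O6-C9 breaks and C7-C3 forms. C2-O6 rises to a double bond and C9-C8 rises to a double bond. C7-C2 drops to a single bond and C8-C3 drops to a single bond. The reacting atoms make a ring of six atoms at the saddle point, and on the path asked about that ring is a boat.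

Now the reasoning from the structures alone. The forecaster reasoned that a boat sets the two developing double bonds eclipsed, so that it should cost more than a chair. It reasoned that the same arrangement should lengthen the forming bond somewhat. The forecaster argued, probably mistakenly since an acetal group withdraws electrons inductively, that the acetal carbon on C9 could support partial positive charge there as the bond to oxygen stretches. From this it expected a noticeably elongated breaking bond, and it expected the forming bond to stay long. The forecaster thought that the acetal group would add a further cost in the boat. It judged that C7 and C3 carry nothing that would shift the timing further. Weighing these points, the forecaster concluded that the saddle point would be central.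

Let us take the geometry before the energy. In the optimised saddle point we find C7-C3 at 2.45 Å at the transition state, against C7-C3 at 1.55 Å at the product end of the path. The blind forecast of 2.28 Å for C7-C3 at the transition state is 0.17 Å shorter than the calculated value. The ether bond starts with O6-C9 at 1.43 Å at the reactant end of the path, and the boat has O6-C9 at 2.01 Å at the transition state. On this second distance, the forecast of 2.08 Å for O6-C9 is 0.07 Å longer than the calculated value and counts as a hit.

For the height of the climb a convention is needed: barriers are counted from the reactant at its lowest located minimum; unless something else is named they are given in free energy (low modes after Grimme, 1 atm), in the gas phase, at ωB97M-V/def2-TZVP//B3LYP-D3(BJ)/def2-SVP. The calculation gives a barrier of 35.9 kcal/mol in free energy (low modes after Grimme, 1 atm) above the reactant at its lowest located minimum at ωB97M-V/def2-TZVP//B3LYP-D3(BJ)/def2-SVP in the gas phase. The blind forecast of 32.0 kcal/mol for the barrier in free energy (low modes after Grimme, 1 atm) above the reactant at its lowest located minimum at ωB97M-V/def2-TZVP//B3LYP-D3(BJ)/def2-SVP in the gas phase lies 3.9 kcal/mol under the calculated value.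

What remains is how far along the saddle point lies. A word on the measures used: charges are IAO charges and bond orders are Wiberg bond orders in the IAO basis, at B3LYP-D3(BJ)/def2-SVP. By these measures, O6-C9 has covered 61% of the way to its product bond order at the transition state, while C7-C3 has covered 28% of the way to its product bond order. Further, on average the two forming and breaking bonds stand at 45% of their change in bond order. As to the position of the saddle point on the path, the blind forecast that the transition state would be central holds: the transition state is central.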